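Start with the two partners as you would draw them on the board. The alkene is `[CH2:7]=[C:1](C)S(C)(=O)=O`: C1 carries a methyl group and a methylsulfonyl group, and its neighbour C7 is a bare methylene end. The aryl azide in the example we will follow is `N#Cc1cccc([N:5]=[N+:4]=[N-:8])c1`, with a chain of three nitrogens: N5 is bonded to the ring, N4 stands in the middle, and N8 sits at the free end. Which atoms meet? The reaction as drawn tells you: `N#Cc1cccc([N:5]=[N+:4]=[N-:8])c1.CS(=O)(=O)[C:1](C)=[CH2:7]>>CS(=O)(=O)[C@@:1]1(C)[N:5](c2cccc(C#N)c2)[N:4]=[N:8][CH2:7]1`.

Read the right-hand side and you find N5 bonded to C1 and N8 bonded to C7. Two new bonds form, N5-C1 and N8-C7, and they close a ring of five atoms: C1, N5, N4, N8 and C7. C1-C7 drops to a single bond, and N5-N4 drops to a single bond. The methyl and methylsulfonyl groups stay on C1, which ends up bonded to four different groups.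

What changes from member to member? Only the aryl group on N5. The alkene is the same in all six, and the group that varies is bonded straight to one of the two azide atoms that gain a new bond. Now look at the rings. In the 3-cyanophenyl member the cyano group stands meta to the ring carbon bonded to N5. The 3-fluorophenyl member, `[N-:8]=[N+:4]=[N:5]c1cccc(F)c1`, also has its one substituent meta. The 4-fluorophenyl, 4-chlorophenyl and 4-cyanophenyl members carry theirs para to that carbon, as in `[N-:8]=[N+:4]=[N:5]c1ccc(F)cc1`. The pentafluorophenyl member, `[N-:8]=[N+:4]=[N:5]c1c(F)c(F)c(F)c(F)c1F`, stands alone: all five free ring carbons bear fluorine, including the two right beside the carbon bonded to N5.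

What would you guess from these drawings alone? Follow a forecaster who reasoned from them. The forecaster reasoned that the methylsulfonyl group would make the alkene electron poor. It reasoned that the azide would then act as the nucleophile, and that anything lowering the electron density on the azide would raise the barrier. The forecaster expected that the 4-fluorophenyl member would have the lowest barrier, because a para fluorine would donate back into the ring and onto N5. The forecaster expected that the 3-fluorophenyl member would sit slightly higher, because a meta fluorine could not donate that way. The forecaster judged that the 4-chlorophenyl member would come next, because para chlorine should deactivate a little more than fluorine. The forecaster thought that a cyano group would withdraw strongly, and that it would pull harder from para than from meta. The forecaster expected that the 3-cyanophenyl member would then lie below the 4-cyanophenyl member. The forecaster expected that the pentafluorophenyl member would have the highest barrier of all, because five fluorines should deplete the azide the most.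

Time for the energies. For everything below, the setting, unless another is named: electronic energy, ωB97M-V/def2-TZVP//B3LYP-D3(BJ)/def2-SVP, the gas phase, with a barrier measured from the separated molecules. How high are the six barriers? The blind forecast that the barriers would rise in the order the 4-fluorophenyl member, the 3-fluorophenyl member, the 4-chlorophenyl member, the 3-cyanophenyl member, the 4-cyanophenyl member and the pentafluorophenyl member does not hold: in rising order of the barrier in electronic energy above the separated molecules at ωB97M-V/def2-TZVP//B3LYP-D3(BJ)/def2-SVP in the gas phase: the pentafluorophenyl member, 13.8 kcal/mol; the 3-cyanophenyl member, 17.4 kcal/mol, and the 4-fluorophenyl member, 17.6 kcal/mol, and the 4-chlorophenyl member, 18.0 kcal/mol, and the 4-cyanophenyl member, 18.0 kcal/mol, and the 3-fluorophenyl member, 18.4 kcal/mol, about the same. The series covers a range of 4.6 kcal/mol between the lowest and the highest value of the barrier in electronic energy above the separated molecules at ωB97M-V/def2-TZVP//B3LYP-D3(BJ)/def2-SVP in the gas phase in the series.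

Which other quantity moves from member to member along with the barrier? Take one at a time, and begin with the reaction energy. In rising order of the reaction energy in electronic energy between the separate, relaxed molecules of the two sides at ωB97M-V/def2-TZVP//B3LYP-D3(BJ)/def2-SVP in the gas phase: the pentafluorophenyl member, -32.2 kcal/mol; the 3-cyanophenyl member, -30.2 kcal/mol, and the 4-chlorophenyl member, -30.2 kcal/mol, and the 4-cyanophenyl member, -30.1 kcal/mol, and the 4-fluorophenyl member, -30.1 kcal/mol, and the 3-fluorophenyl member, -30.0 kcal/mol, about the same. Set that order beside the barriers and read the two for yourself.

Next, the geometry at the saddle point. How long are the two new bonds there, member by member? With a halogen at the para position, N5-C1 at the transition state of the 4-fluorophenyl member, 2.17 Å, is longer than N8-C7, 2.00 Å, and N5-C1 at the transition state of the 4-chlorophenyl member, 2.17 Å, is longer than N8-C7, 1.99 Å. With a cyano group on the ring, N8-C7 at the transition state of the 4-cyanophenyl member, 1.98 Å, is shorter than N5-C1, 2.18 Å, and N5-C1 at the transition state of the 3-cyanophenyl member, 2.17 Å, is longer than N8-C7, 1.99 Å. For the two remaining fluorinated rings, N8-C7 at the transition state of the 3-fluorophenyl member, 1.99 Å, is shorter than N5-C1, 2.17 Å, and N8-C7 at the transition state of the pentafluorophenyl member, 1.99 Å, is shorter than N5-C1, 2.18 Å.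

One further quantity is the charge at N8, the nitrogen that closes onto C7. Charges are IAO charges and bond orders are Wiberg bond orders in the IAO basis, at B3LYP-D3(BJ)/def2-SVP. Taking the saddle points in turn, the calculation assigns a charge of -0.13 e on N8 at the transition state of the 3-cyanophenyl member, a charge of -0.15 e on N8 at the transition state of the 4-fluorophenyl member and a charge of -0.14 e on N8 at the transition state of the 4-chlorophenyl member. The other three members carry a charge of -0.13 e on N8 at the transition state of the 4-cyanophenyl member, a charge of -0.12 e on N8 at the transition state of the pentafluorophenyl member and a charge of -0.14 e on N8 at the transition state of the 3-fluorophenyl member.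

Finally, step back from single atoms to the whole path. Where along it does the saddle point lie? The transition state is early in all six members.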